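Let us put both partners on the board and read what sits around the reacting atoms. The diazo compound is `CN(C)C(=O)[CH:1]=[N+:4]=[N-:3]`. Its carbon C1 carries one hydrogen and the carbonyl carbon of a dimethylamide group, and it is drawn with a double bond to N4, which bears the formal positive charge. N3 is the terminal nitrogen, with the formal negative charge. The alkene is `C[C:6]([N+](=O)[O-])=[CH2:7]`. Here C6 carries both a methyl group and a nitro group, while C7 is a plain methylene end.

The product is `CN(C)C(=O)[C@@H:1]1[N:4]=[N:3][CH2:7][C@@:6]1(C)[N+](=O)[O-]`. We read a ring of five atoms off the drawing: C1, N4, N3, C7 and C6. Two new bonds close it: C1-C6 forms, and N3-C7 forms. Inside the old fragments, C1-N4 drops to a single bond and C6-C7 drops to a single bond. The double bond of the product lies between the two nitrogens. So the substituted carbon of the alkene is joined to the carbon that bears the amide, and the methylene end is joined to the terminal nitrogen. Two stereocentres come out of this, at C1 and at C6.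

What do we want to know? How high is the climb? Where along the path does the transition state lie? How many stages does the path have? And where does each of the two new bonds reach the midpoint of its change?

We need conventions to talk about any of this. For the bonds, charges are IAO charges and bond orders are Wiberg bond orders in the IAO basis. For the energies, barriers are counted from the complex of the two partners; unless something else is named they are given in electronic energy, in the gas phase, at B3LYP-D3(BJ)/def2-SVP.

Now we walk the path from the reactant end, with our eyes on the two gaps that have to close, the one between the two carbons and the one between nitrogen and the methylene end. In the calculation, at 1% of the stretch of the path in which the bonds change the electronic energy at B3LYP-D3(BJ)/def2-SVP in the gas phase is 8.2 kcal/mol above the complex of the two partners, with C1-C6 at 2.77 Å (bond order 0.04), N3-C7 at 2.54 Å (0.06).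

Next we ask for the top. At the saddle point the reacting atoms form a ring of five atoms, with the amide carbonyl group s-cis to the reacting C1-N4 double bond, and the transition state comes at 48% of the stretch of the path in which the bonds change. As for its character, judged by how far the bond changes have come, the transition state is early. The computed climb to it is a 21.5 kcal/mol barrier in electronic energy above the complex of the two partners at B3LYP-D3(BJ)/def2-SVP in the gas phase. On the same geometries the second method gives a 23.4 kcal/mol barrier in electronic energy above the complex of the two partners at ωB97M-V/def2-TZVP//B3LYP-D3(BJ)/def2-SVP in the gas phase.

What about the shape of the whole route? We find that the path has a single stage.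

Then the two new bonds, each taken by itself. For the carbon-carbon contact, C1-C6 is half changed at 59% of the stretch of the path in which the bonds change. For the contact of nitrogen with the methylene end, N3-C7 is half changed at 53% of that stretch.

What remains is the product end, where we look again at the same two distances and at the energy: at 96% of the stretch of the path in which the bonds change the electronic energy at B3LYP-D3(BJ)/def2-SVP in the gas phase is 6.6 kcal/mol below the complex of the two partners, with C1-C6 at 1.73 Å (bond order 0.85), N3-C7 at 1.55 Å (0.95).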